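`CC(C)[C:4]([C:1](C)=[O:2])=[C:8]=[O:5].FC(F)(F)[CH:3]=[O:7]>>CC(C)[C:4]1=[C:1](C)[O:2][C@@H:3](C(F)(F)F)[O:7][C:8]1=[O:5]`

`CC(C)[C:4]([C:1](C)=[O:2])=[C:8]=[O:5].C[CH:3]=[O:7]>>CC(C)[C:4]1=[C:1](C)[O:2][C@H:3](C)[O:7][C:8]1=[O:5]`

The pair shown is made of two reactions of a single class: from left to right as drawn, a [4+2] cycloaddition of an alpha-oxoketene with a carbonyl compound to a 1,3-dioxin-4-one each time.

Same in both: the alpha-oxoketene on the left-hand side. Its C4 carries an isopropyl group, an acetyl group with carbonyl carbon C1 and oxygen O2, and the ketene carbon C8, which bears O5. The other molecule on the left is an aldehyde with carbonyl carbon C3 and oxygen O7. The right-hand side of each reaction is a single molecule, with a six-membered ring running C4, C1, O2, C3, O7, C8 and back to C4.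

New on the right: O2-C3 and C8-O7, the two bonds that close the ring. No atom on the left loses its link to a neighbour; what goes is double bonds. O2-C1 drops to a single bond, C3-O7 drops to a single bond, and C4-C8 drops to a single bond. C1-C4 rises to a double bond.

The one group that changes is the substituent on C3: a trifluoromethyl group in the trifluoromethyl member, a methyl group in the methyl member. On the left-hand side it sits on the aldehyde carbon, bonded to C3 beside O7 and a hydrogen. On the right-hand side it sits on the ring carbon C3, between O2 and O7. On both sides, then, the group stands directly on an atom whose bonds change.

Either member's reaction energy is a difference between the separate, relaxed molecules of the two sides: right-hand side less left-hand side; reactants and products keep the structures optimised at B3LYP-D3(BJ)/def2-SVP, where their harmonic frequencies are computed as well; two reaction energies within 1.0 kcal/mol of each other are too close to call; otherwise the more negative one is named as the lower; neither the level nor the medium changes: each number is a reaction energy at B3LYP-D3(BJ)/def2-SVP in the gas phase; free energy is meant at 298.15 K, with each molecule as an ideal gas at 1 atm; both reactions join two molecules into one; the entropy lost with the free motion of two molecules enters only the free energy, with a plus sign. The trifluoromethyl member's reaction energy in electronic energy amounts to -35.4 kcal/mol, the methyl member's to -33.4 kcal/mol, so that the trifluoromethyl member lies 2.0 kcal/mol lower. In free energy the reaction energy of the trifluoromethyl member is -15.4 kcal/mol and that of the methyl member -12.9 kcal/mol: the trifluoromethyl member is lower in reaction energy by 2.5 kcal/mol. Run the methyl member's reaction forwards and the trifluoromethyl member's backwards, on paper: the energy of that exchange is the methyl member's reaction energy less the trifluoromethyl member's. The step from electronic energy to free energy changes the reaction energy of the trifluoromethyl member by +20.0 kcal/mol and that of the methyl member by +20.5 kcal/mol; with its sign, the difference is +2.0 kcal/mol before and +2.5 kcal/mol after the change, 0.5 kcal/mol apart. Within the class (824 counted pairs from 468 reactions), signs aside, the median is 19.7 kcal/mol for a reaction energy's shift and 0.4 kcal/mol for a difference's change, and 0.8 kcal/mol bounds the change in eight pairs out of ten; 551 pairs can be ranked in electronic energy, and in free energy the ranking is unchanged in 498, reversed in 3 and lost, as too close, in 50; this pair is part of that count. In the case of one more pair from this class, carry the difference in electronic energy over unchanged; eight times out of ten the difference in free energy lies within 0.8 kcal/mol of that; the lower member stays the lower in 498 of 551 pairs that can be ranked; single reaction energies are shifted at least twice as much, 19.7 kcal/mol against 0.4 kcal/mol in the median; the accuracy of the harmonic treatment is not what these counts test. In this pair the difference changes by 0.5 kcal/mol, within the rule's 0.8 kcal/mol; the ranking is the same both times: the trifluoromethyl member lies lower in electronic energy and in free energy.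

How often such an estimate holds was counted on some computed cases of the class; for further cases it may hold less often.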